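`COc1ccc([N+:4]([CH-:9][C:1](C)=[CH2:7])=[CH2:3])cc1>>COc1ccc([N:4]2[CH:9]=[C:1](C)[CH2:7][CH2:3]2)cc1`

`C[C:1](=[CH2:7])[CH-:9][N+:4](c1ccc([N+](=O)[O-])cc1)=[CH2:3]>>C[C:1]1=[CH:9][N:4](c2ccc([N+](=O)[O-])cc2)[CH2:3][CH2:7]1`

The two reactions drawn here belong to one class: read from left to right, each is a 1,5-electrocyclisation of a C-vinyl azomethine ylide.

The single change between the two structures is the group on N4: the 4-methoxyphenyl member carries a 4-methoxyphenyl group there, and the 4-nitrophenyl member a 4-nitrophenyl group. The rest of the two drawings is identical. Each reactant holds an open chain of five heavy atoms, C3, N4, C9, C1 and C7. N4 bears a formal positive charge and is double-bonded to the methylene carbon C3. It is single-bonded to C9, a carbon with one hydrogen and a formal negative charge. C9 is joined to C1, which carries a methyl group and is double-bonded to a second methylene carbon, C7. In both reactions the two ends of this chain join: C3-C7 forms, and no bond breaks. N4-C3 drops to a single bond, C1-C7 drops to a single bond, and C9-C1 rises to a double bond. The changed group sits on N4, directly next to C3, one end of the new bond. Its methoxy or nitro substituent stands on the benzene ring, at the position opposite the attachment to N4. Each product is a neutral five-membered ring of N4, C9, C1, C7 and C3, with the methyl group on C1 and the aryl group on N4.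

Gaps of 1.0 kcal/mol or less are left uncalled; every barrier below is computed at B3LYP-D3(BJ)/def2-SVP in the gas phase; either member's barrier starts from the reactant at its lowest located minimum; both kinds of energy are asked on one set of geometries, optimised at B3LYP-D3(BJ)/def2-SVP, with the harmonic frequencies from there; zero-point-corrected means that the zero-point energy of the harmonic vibrations is added to the electronic energy.

In electronic energy the calculation gives 8.4 kcal/mol for the 4-methoxyphenyl member and 7.2 kcal/mol for the 4-nitrophenyl member: the two lie 1.2 kcal/mol apart, and the 4-nitrophenyl member has the lower barrier.

In the zero-point-corrected energy the barrier is 8.3 kcal/mol for the 4-methoxyphenyl member and 7.1 kcal/mol for the 4-nitrophenyl member: the 4-nitrophenyl member has the lower one, by 1.2 kcal/mol.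

From electronic energy to the zero-point-corrected energy the 4-methoxyphenyl member's barrier moves by -0.1 kcal/mol and the 4-nitrophenyl member's by -0.1 kcal/mol; the gap, the 4-nitrophenyl member's barrier less the 4-methoxyphenyl member's, stays at -1.2 kcal/mol: no move, to the tenth.

Among 123 counted pairs that 79 reactions of the class form, the same change of the kind of energy moves a barrier by 0.2 kcal/mol in the median and a pair's gap by 0.1 kcal/mol, sizes without sign; eight of ten gaps move by 0.3 kcal/mol or less; where the gap is called in electronic energy, in 61 pairs, the order holds in the zero-point-corrected energy in 61, turns in none and is too close to call in none; this pair is among those counted.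

With a further pair of the class in view, the gap in the zero-point-corrected energy is usually found within 0.3 kcal/mol of the gap in electronic energy; a single barrier is another matter: its median move, 0.2 kcal/mol, is at least twice the gap's, 0.1 kcal/mol; what is counted is how the change of the kind of energy carries through a pair, not the error of the harmonic treatment.

This pair's own move of the gap, 0.0 kcal/mol, lies within the 0.3 kcal/mol of eight in ten; the pair's order holds: the 4-nitrophenyl member has the lower barrier in electronic energy and in the zero-point-corrected energy.

How often such an estimate holds was counted on some computed cases of the class; for further cases it may hold less often.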